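Two bonds have to be made in `N#Cc1ccc([N:9]=[N+:3]=[N-:2])cc1.c1cc([C:5]#[CH:6])co1>>N#Cc1ccc(-[n:9]2[n:3][n:2][c:5](-c3ccoc3)[cH:6]2)cc1`: N9-C6 and N2-C5. No atom leaves either molecule: every atom of both reactants stands in the product.

The step drawn here, read from left to right, is a 1,3-dipolar cycloaddition of an azide to an alkyne.

Read from the structures, the azide chain runs N9, N3, N2, with N9 carrying the benzene ring and its cyano group at the para position. The alkyne has C5 and C6 as its two carbons: C5 carries the furan ring, and C6 carries the hydrogen. The new bonds therefore join N9 to the hydrogen-bearing carbon and N2 to the furan-bearing carbon. In the product, N9, N3, N2, C5 and C6 make up a five-membered ring, with the aryl group still on N9 and the furan ring still on C5.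

The saddle point and the minima on both sides of it were optimised at B3LYP-D3(BJ)/def2-SVP. The levels B3LYP-D3(BJ)/6-31G(d) and M06-2X/def2-TZVP enter as single points on those geometries. How high is this saddle point above the separated molecules at each of the three levels? How large is the shift from the geometry's own level to each of the others, and in which direction does it go? And what becomes of the reaction energy?

Energies enter from here on. What follows is electronic energy at B3LYP-D3(BJ)/def2-SVP in the gas phase, with each barrier counted from the separated molecules, wherever nothing else is named.

The shifts come in two parts. With the basis set as the one change, going from B3LYP-D3(BJ)/def2-SVP to B3LYP-D3(BJ)/6-31G(d)//B3LYP-D3(BJ)/def2-SVP, in electronic energy in the gas phase, lowers the barrier, counted from the separated molecules, by 1.4 kcal/mol. With functional and basis set both exchanged, going from B3LYP-D3(BJ)/def2-SVP to M06-2X/def2-TZVP//B3LYP-D3(BJ)/def2-SVP, in electronic energy in the gas phase, raises the barrier, counted from the separated molecules, by 8.7 kcal/mol.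

Now the barriers themselves, with the geometry's own level ahead of the two single points. With the saddle point and the minima on both sides kept as optimised at B3LYP-D3(BJ)/def2-SVP, the barrier in electronic energy above the separated molecules in the gas phase comes to 13.8 kcal/mol at B3LYP-D3(BJ)/def2-SVP, 12.4 kcal/mol at B3LYP-D3(BJ)/6-31G(d) and 22.5 kcal/mol at M06-2X/def2-TZVP.

The last question concerns the two ends of the step, with the azide and the alkyne on one side and the triazole on the other. The calculation arrives at a -70.5 kcal/mol reaction energy in electronic energy between the separate, relaxed molecules of the two sides at B3LYP-D3(BJ)/def2-SVP in the gas phase. Beside it stands a -72.3 kcal/mol reaction energy in electronic energy between the separate, relaxed molecules of the two sides at B3LYP-D3(BJ)/6-31G(d)//B3LYP-D3(BJ)/def2-SVP in the gas phase. The third entry is a -67.4 kcal/mol reaction energy in electronic energy between the separate, relaxed molecules of the two sides at M06-2X/def2-TZVP//B3LYP-D3(BJ)/def2-SVP in the gas phase.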